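`CO/[CH:4]=[CH:2]/[CH:1]=[CH2:3].O=C1C=C(Cl)C(=O)[CH:6]=[CH:7]1`

C4 carries a methoxy group and stands at one end of the four-carbon chain C4, C2, C1, C3. The other end, C3, is a methylene end. In the second molecule, C6 and C7 each bear one hydrogen, and each is bonded to a carbonyl carbon. The chlorine sits on the other carbon-carbon double bond of that ring.

What happens to these atoms? The reaction as drawn is `CO/[CH:4]=[CH:2]/[CH:1]=[CH2:3].O=C1C=C(Cl)C(=O)[CH:6]=[CH:7]1>>CO[C@H:4]1[CH:2]=[CH:1][CH2:3][C@@H:7]2C(=O)C=C(Cl)C(=O)[C@H:6]12`. The step drawn here, read from left to right, is a Diels-Alder reaction. Two bonds form, C3-C7 and C4-C6, and they close a ring of six atoms. C1-C2 rises to a double bond, while C3-C1, C2-C4 and C7-C6 each drop to a single bond.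

What could be foreseen from the structures alone? The forecaster reasoned that the methoxy group pushes electron density through the diene. It reasoned that both carbonyl groups withdraw density from the reacting double bond and that the chlorine pulls further. The forecaster argued that this polarity match should lower the barrier. The forecaster expected an added cost from twisting the extended diene into the cisoid form. The forecaster reasoned that exchanging two pi bonds for two sigma bonds should release energy, and that lost conjugation in both partners should temper the gain.

How high is the barrier? Here the level is ωB97M-V/def2-TZVP//B3LYP-D3(BJ)/def2-SVP in the gas phase, energies are told in electronic energy and a barrier is measured from the separated molecules, save where something else is named. This step's numbers are for its exo transition state. The calculation gives a barrier that comes to 14.1 kcal/mol above the separated molecules, in electronic energy at ωB97M-V/def2-TZVP//B3LYP-D3(BJ)/def2-SVP in the gas phase. The blind forecast of 14.0 kcal/mol for the barrier in electronic energy above the separated molecules at ωB97M-V/def2-TZVP//B3LYP-D3(BJ)/def2-SVP in the gas phase turned out 0.1 kcal/mol too low, which counts as a hit.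

Where else can the count begin? Starting from the other zero, the same saddle point stands at a barrier that comes to 19.0 kcal/mol above the complex of the two partners, in electronic energy at ωB97M-V/def2-TZVP//B3LYP-D3(BJ)/def2-SVP in the gas phase.

How far apart do the two zeros lie where the geometries were made? Counted from the complex of the two partners the barrier in electronic energy at B3LYP-D3(BJ)/def2-SVP in the gas phase is 9.4 kcal/mol higher than counted from the separated molecules. One caution: in a basis of this size each partner borrows the other's basis functions once the two are close, which lowers the complex and the transition state by a few kcal/mol against the separated molecules (basis-set superposition).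

What do other levels give on these same structures? Keeping the structures of the saddle point and of the minima on both sides as B3LYP-D3(BJ)/def2-SVP gave them, the barrier in electronic energy above the separated molecules in the gas phase is 6.7 kcal/mol at B3LYP-D3(BJ)/def2-SVP, 18.1 kcal/mol at B3LYP/6-31G(d), 4.4 kcal/mol at PBE0-D3(BJ)/def2-SVP, 14.9 kcal/mol at ωB97X-D/def2-TZVP and 14.1 kcal/mol at ωB97M-V/def2-TZVP. Taken one at a time, with B3LYP-D3(BJ)/def2-SVP as the reference, B3LYP/6-31G(d)//B3LYP-D3(BJ)/def2-SVP gives a barrier, counted from the separated molecules, that is 11.4 kcal/mol higher, in electronic energy in the gas phase. Next, with B3LYP-D3(BJ)/def2-SVP as the reference, PBE0-D3(BJ)/def2-SVP//B3LYP-D3(BJ)/def2-SVP gives a barrier, counted from the separated molecules, that is 2.3 kcal/mol lower, in electronic energy in the gas phase. Lastly, with B3LYP-D3(BJ)/def2-SVP as the reference, ωB97X-D/def2-TZVP//B3LYP-D3(BJ)/def2-SVP gives a barrier, counted from the separated molecules, that is 8.2 kcal/mol higher, in electronic energy in the gas phase.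

What does a surrounding continuum do to the barrier? For the polar of the two solvents, at B3LYP-D3(BJ)/def2-SVP, in electronic energy, a conductor-like polarizable continuum model of acetonitrile in place of the gas phase lowers the barrier, counted from the separated molecules, by 1.7 kcal/mol. With the second model, at B3LYP-D3(BJ)/def2-SVP, in electronic energy, the SMD (solvation model based on density) continuum model of acetonitrile in place of the gas phase lowers the barrier, counted from the separated molecules, by 1.1 kcal/mol. Turning to the other solvent, at B3LYP-D3(BJ)/def2-SVP, in electronic energy, a conductor-like polarizable continuum model of toluene in place of the gas phase moves the barrier, counted from the separated molecules, by 0.8 kcal/mol: the two values count as about the same. Its second model completes the set: at B3LYP-D3(BJ)/def2-SVP, in electronic energy, the SMD (solvation model based on density) continuum model of toluene in place of the gas phase moves the barrier, counted from the separated molecules, by 0.2 kcal/mol: the two values count as about the same.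

Where does the step lead? The step has a reaction energy that comes to -39.5 kcal/mol between the separate, relaxed molecules of the two sides, in electronic energy at ωB97M-V/def2-TZVP//B3LYP-D3(BJ)/def2-SVP in the gas phase. The blind forecast of -28.0 kcal/mol for the reaction energy in electronic energy between the separate, relaxed molecules of the two sides at ωB97M-V/def2-TZVP//B3LYP-D3(BJ)/def2-SVP in the gas phase turned out 11.5 kcal/mol too high. The path has a reaction energy that comes to -34.7 kcal/mol between the minima at the two ends of the path, in electronic energy at ωB97M-V/def2-TZVP//B3LYP-D3(BJ)/def2-SVP in the gas phase. The same path also has a reaction energy that comes to -27.5 kcal/mol between the minima at the two ends of the path, in electronic energy at B3LYP-D3(BJ)/def2-SVP in the gas phase.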